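`C[S@:3]([CH2:6][CH3:4])=[N:5]C(=O)OC1CCCC1`

Notes to self. S3 bears an ethyl arm, attached through its methylene carbon C6, and a methyl group. The doubly bonded nitrogen N5 bears a carbamate carbonyl, and the ester oxygen of that carbamate bears a cyclopentyl ring. The beta hydrogen H4 sits on C4, the terminal carbon of the ethyl arm. The step as drawn is `C[S@:3]([CH2:6][CH3:4])=[N:5]C(=O)OC1CCCC1>>[CH2:4]=[CH2:6].C[S:3][NH:5]C(=O)OC1CCCC1`. As drawn, from left to right, this step is a syn elimination of a sulfilimine over five centres, the nitrogen taking the beta hydrogen, giving an alkene and a sulfenamide.

The left side is one molecule, the sulfilimine `[CH3:4][CH2:6][S@@:3](C)=[N:5]C(=O)OC1CCCC1`. The right side is two molecules: ethene, `[CH2:4]=[CH2:6]`, made up of C4 and C6, and the sulfenamide `C[S:3][NH:5]C(=O)OC1CCCC1`, which contains S3, N5 and H4 along with the methyl group and the carbamate. H4-N5 is the new bond on the product side. H4-C4 is gone, and C6-S3 is gone too. C4-C6, drawn single in the sulfilimine, rises to a double bond in ethene. The sulfur-nitrogen bond is drawn double on the left and single on the right. S3 carries a stereo mark in the sulfilimine and none in the sulfenamide. The methyl group on S3 has no second carbon, and so offers no beta hydrogen.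

The class is one in which one molecule becomes two; energies, geometries and harmonic frequencies alike come from B3LYP-D3(BJ)/def2-SVP, gas phase; the two reaction energies told here are taken between the separate, relaxed molecules of the two sides, as the product side's energy less the reactant side's. This step's reaction energy: -5.8 kcal/mol in electronic energy, -8.1 kcal/mol with zero-point energy; the correction is -2.3 kcal/mol. The correction is a change in zero-point energy, the energy that every vibration keeps even at absolute zero: one molecule ends as two, so some vibrations have turned into free motion, and the product side holds less zero-point energy. Over all 8,900 computed steps in which one molecule becomes two, whatever their class, none larger than 27 non-hydrogen atoms, the corrections have their median at -3.7 kcal/mol; -5.0 kcal/mol to -2.4 kcal/mol holds four in five; so the rule by the count of molecules reads, for a step of no known class: its electronic reaction energy less 3.7 kcal/mol, with 1.3 kcal/mol as the margin. -2.6 kcal/mol is the median correction of 95 counted steps of this one class; four in five of them lie from -3.0 kcal/mol to -2.3 kcal/mol; this step lies at the upper end of that range. To estimate the reaction energy with zero-point energy of a further step of this class, take 2.6 kcal/mol off its electronic reaction energy and allow a margin of 0.4 kcal/mol, that range's farthest reach from its median, which covers at least four in five of the counted steps; neither margin says how accurate a reaction energy is at this level: each measures the spread of the correction. On this step the rule by the count of molecules gives -9.5 kcal/mol against -8.1 kcal/mol computed: 1.4 kcal/mol apart, outside the count's margin of 1.3 kcal/mol. By the class's rule the estimate is -5.8 kcal/mol less 2.6 kcal/mol, or -8.4 kcal/mol: a gap of 0.3 kcal/mol to the computed -8.1 kcal/mol, inside that rule's margin of 0.4 kcal/mol; on this step the class's rule is the closer of the two.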